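Exam question: for the step `C1CC1[C:8](=[CH2:2])[CH2:1][N:5]=[N+:6]=[N-:4]>>C1CC1[C:8]([CH2:2][N:4]=[N+:6]=[N-:5])=[CH2:1]`, which bonds change, where does the transition state lie, and how high is the barrier?

C8 carries the cyclopropyl group and is joined to two carbons: C2, a methylene end doubly bonded to C8, and C1, a methylene bearing the azide group through N5. The azide chain runs from N5 through N6, which has the formal positive charge, to N4, which has the formal negative charge. Comparing the two sides of the arrow, N4-C2 forms and N5-C1 breaks. In the same step, C1-C8 rises to a double bond and C8-C2 drops to a single bond.

The step drawn here, read from left to right, is a [3,3]-sigmatropic shift of an allylic azide (Winstein rearrangement). The molecules on the two sides of this step are the same, though atoms have changed places: the step is degenerate.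

How long are the two reacting bonds at the saddle point? The optimised structure has lengths of 2.08 Å for N4-C2 and 2.06 Å for N5-C1 at the transition state. For comparison, the breaking bond starts from N5-C1 at 1.48 Å at the reactant end of the path, and the forming bond ends at N4-C2 at 1.48 Å at the product end of the path.

How far has each bond travelled? In what comes next, by bond order is meant the Wiberg bond order in the IAO basis, by charge the IAO charge, at B3LYP-D3(BJ)/def2-SVP. The saddle point carries N4-C2 with a bond order of 0.39 at the transition state and N5-C1 with a bond order of 0.40. N4-C2 has covered 41% of the way to its product bond order, and N5-C1 has covered 59% of the way to its product bond order. The two forming and breaking bonds have made 50% of their change in bond order on average, and the transition state is central. Does anything intervene between the two ends? In the calculation, the path has a single stage.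

What happens to the charges on the two atoms that join? The path takes the azide terminus from a charge of -0.20 e on N4 at the reactant end of the path to a charge of -0.30 e on N4 at the transition state. It takes the methylene end from a charge of -0.30 e on C2 at the reactant end of the path to a charge of -0.20 e on C2 at the transition state.

How high is the climb, and where does the step end? For the energies, here the level is ωB97M-V/def2-TZVP//B3LYP-D3(BJ)/def2-SVP in the gas phase, energies are told in electronic energy and a barrier is measured from the minimum at the reactant end of the path, save where something else is named. The calculation gives a 27.3 kcal/mol barrier in electronic energy above the minimum at the reactant end of the path at ωB97M-V/def2-TZVP//B3LYP-D3(BJ)/def2-SVP in the gas phase. The two ends of the step are separated by a reaction energy of 0.0 kcal/mol in electronic energy between the minima at the two ends of the path at ωB97M-V/def2-TZVP//B3LYP-D3(BJ)/def2-SVP in the gas phase.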